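Question: which bonds change in the step `C[C:8](=O)[NH:9][CH:4]=O>>C[CH:8]=O.O=[C:4]=[NH:9]`, how high is its barrier, and what margin belongs to a further step of its class? N9 carries one hydrogen and two acyl groups: an acetyl group through C8, whose carbon bears a methyl group and a carbonyl oxygen, and a formyl group through C4, whose carbon bears a carbonyl oxygen and H4. Sorted by what happens to the bonds, this step stands with steps that start from one molecule, from two public data sets, recomputed at one level, in which likewise a carbon-hydrogen bond forms, a carbon-hydrogen bond breaks, a carbon-nitrogen bond breaks and a carbon-nitrogen single bond becomes a double bond. For the class it counts which bonds change and which of them share an atom, nothing else in the molecule; no member has more than 10 non-hydrogen atoms. The reactant is an open-chain imide, and N9 is the atom that joins its two carbonyl carbons. The C4-H4 bond breaks and the C8-H4 bond forms, so the formyl hydrogen becomes a hydrogen on the acetyl carbon. The C8-N9 bond breaks, and this cut divides the reactant into two molecules. The N9-C4 bond rises to a double bond. At the saddle point the reacting atoms C8, N9, C4 and H4 form a ring of four atoms. The products are acetaldehyde, with C8 now an aldehyde carbon that bears the methyl group, its oxygen and the former H4, and isocyanic acid, with C4 now a carbon that bears two double bonds, one to its oxygen and one to N9, and N9 bearing one hydrogen. Measured from the minimum at the reactant end of the path, the two barriers share one level, B3LYP-D3(BJ)/def2-SVP, which also gave geometries and harmonic frequencies; the gas counts as ideal, 1 atm, 298.15 K; in this class one molecule passes through the saddle point. The Gibbs free energy of activation is the electronic barrier plus the changes in zero-point energy and thermal enthalpy, plus the entropy term, which is minus the temperature times the change in entropy. -4.2 kcal/mol: that is the correction of this step, whose barrier is 70.4 kcal/mol in electronic energy and 66.2 kcal/mol in free energy. A lone molecule gives up neither its translation nor much of its rotation on the way up, so the entropy term stays small: -0.1 kcal/mol. Counted over 83 of the class's steps, the correction has a median of -3.5 kcal/mol; the middle four fifths reach from -5.1 kcal/mol to -2.4 kcal/mol; the step told here lies inside that range. An estimate for a further step of the class: its electronic barrier with 3.5 kcal/mol taken off, give or take 1.6 kcal/mol; at least four counted steps in five bear that out. For this step the median correction gives 66.9 kcal/mol, the computed barrier 66.2 kcal/mol: a gap of 0.7 kcal/mol, inside the margin.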